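At the reactant end of the path stand two separate molecules, and a sceptic starts with nothing but their drawn structures. The step as drawn is `CC[N:4]=[N+:5]=[N-:9].c1coc(C[C:6]#[CH:3])n1>>CC[n:4]1[n:5][n:9][c:6](Cc2ncco2)[cH:3]1`. As drawn, from left to right, this step is a 1,3-dipolar cycloaddition of an azide to an alkyne.

Take the azide `CC[N:4]=[N+:5]=[N-:9]` atom by atom. An ethyl group sits on N4, N5 is the middle atom with a formal positive charge, and N9 is the terminal atom with a formal negative charge. Now the alkyne `[CH:3]#[C:6]Cc1ncco1`. C3 is the terminal carbon and carries the hydrogen, C6 carries a methylene group, and C3-C6 is drawn as a triple bond. That methylene group links to a five-membered ring holding one oxygen and one nitrogen, and this ring is the same on both sides of the arrow.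

Two bonds form, N4-C3 and N9-C6. On the right of the arrow N4, N5, N9, C6 and C3 make up a new ring of five atoms, with the ethyl group on N4, the methylene group on C6 and the hydrogen on C3. N5 stands between N4 and N9 on both sides of the arrow, and C3 and C6 stay joined to each other. The drawing names the bonds, but it is silent on their timing and on the height of the path. Those claims need testing one at a time.

Here the level is B3LYP-D3(BJ)/def2-SVP in the gas phase, energies are told in electronic energy and a barrier is measured from the complex of the two partners, save where something else is named. The bond orders are of Wiberg's kind, in the IAO basis.

Where does the transition state lie? 29% of the stretch of the path in which the bonds change lies before the transition state. What stands between N4 and C3, and between N9 and C6, at that place? The point at 29% of the stretch of the path in which the bonds change has an electronic energy at B3LYP-D3(BJ)/def2-SVP in the gas phase of 17.9 kcal/mol above the complex of the two partners, with 2.18 Å for N4-C3 (bond order 0.28), 2.21 Å for N9-C6 (0.28). How high a barrier does that leave? The calculation finds a barrier of 17.9 kcal/mol in electronic energy above the complex of the two partners at B3LYP-D3(BJ)/def2-SVP in the gas phase. Beside it stands a barrier of 22.0 kcal/mol in electronic energy above the complex of the two partners at ωB97M-V/def2-TZVP//B3LYP-D3(BJ)/def2-SVP in the gas phase.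

How far have N4-C3 and N9-C6 come at the transition state, judged by bond order? At the transition state the two forming bonds stand, on average, at 21% of their change in bond order; under 40% counts as early and over 60% as late, so it is early; the per cent of the stretch measures something else, the place on the way. Which of the two has got further there? N4-C3 and N9-C6 are about equally far along at the transition state. And along the whole path, does one bond move while the other waits? Along the path N4-C3 and N9-C6 change together. Where does each of the two reach its midpoint? N4-C3 is half changed at 54% of the stretch of the path in which the bonds change, and N9-C6 is half changed at 55% of that stretch. The path has a single stage.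

Further along, what do the distances N4-C3 and N9-C6 come to? The point at 97% of the stretch of the path in which the bonds change has an electronic energy at B3LYP-D3(BJ)/def2-SVP in the gas phase of 53.5 kcal/mol below the complex of the two partners, with 1.45 Å for N4-C3 (bond order 1.18), 1.42 Å for N9-C6 (1.24). The path goes on beyond the point at 97% of that stretch: the energy there is still 20.5 kcal/mol above the minimum at the product end of the path. The calculation gives a -74.0 kcal/mol reaction energy in electronic energy between the minima at the two ends of the path at B3LYP-D3(BJ)/def2-SVP in the gas phase.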